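`CC(=O)O[C:9](=[CH2:2])[N-:4][N+:8]#[C:1]c1ccccc1>>CC(=O)O[C:9]1=[N:4][N:8]=[C:1](c2ccccc2)[CH2:2]1`

`FC(F)[C:9](=[CH2:2])[N-:4][N+:8]#[C:1]c1ccccc1>>FC(F)[C:9]1=[N:4][N:8]=[C:1](c2ccccc2)[CH2:2]1`

Read from left to right, both reactions drawn here are of one class: each is a 1,5-electrocyclisation of an N-vinyl nitrile imine.

One group differs, and it sits on C9: the acetoxy member has an acetoxy group there, tied to C9 through its ester oxygen, and the difluoromethyl member has a difluoromethyl group, tied through its own carbon. Everything else in the drawings is shared, so I only need to go through it once. Each reactant is an open chain with a phenyl ring on C1. C1 is triple-bonded to N8, N8 carries the formal plus charge, N4 beside it carries the formal minus charge, and N4 is joined to C9, which is double-bonded to the methylene end, C2. The two ends of that chain are C1 and C2. C1-C2 forms, and this closes the ring; it is the one new bond, and no bond breaks. C9-C2 drops to a single bond. N4-C9 rises to a double bond. C1-N8 is drawn triple on the left and double on the right. Worth keeping straight where the group is: C9 takes no new bond itself, but both its bonds in the chain change order, and it is the direct neighbour of C2, an atom of the new bond. Each product is a neutral five-membered ring of C1, C2, C9, N4 and N8, with the phenyl ring on C1, C2 as the ring methylene, and the changed group still on C9.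

Either member's barrier starts from the reactant at its lowest located minimum; which barrier is the lower is said only for gaps over 1.0 kcal/mol; electronic energy and the gas phase apply to every barrier here; both levels use one set of geometries, optimised at B3LYP-D3(BJ)/def2-SVP.

The acetoxy member's barrier stands at 18.9 kcal/mol and the difluoromethyl member's at 18.9 kcal/mol at M06-2X/def2-TZVP; to the tenth there is no gap: too close to call.

The acetoxy member comes to a barrier of 15.3 kcal/mol at ωB97M-V/def2-TZVP, the difluoromethyl member to one of 13.9 kcal/mol: the two lie 1.4 kcal/mol apart, and the difluoromethyl member has the lower barrier.

The acetoxy member's barrier moves by -3.6 kcal/mol from M06-2X/def2-TZVP to ωB97M-V/def2-TZVP, the difluoromethyl member's by -5.0 kcal/mol; taken as the difluoromethyl member's barrier less the acetoxy member's, the gap is 0.0 kcal/mol at M06-2X/def2-TZVP and -1.4 kcal/mol at ωB97M-V/def2-TZVP, a move of 1.4 kcal/mol.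

Among 86 counted pairs that 59 reactions of the class form, a barrier's move has a median size of 4.9 kcal/mol, a gap's move one of 0.1 kcal/mol, and eight of ten gaps move by no more than 0.3 kcal/mol; where the gap is called at M06-2X/def2-TZVP, in 25 pairs, the order holds at ωB97M-V/def2-TZVP in 18, turns in none and is too close to call in 7; this pair is among those counted.

With a further pair of the class in view, what the gap is at M06-2X/def2-TZVP serves as the estimate at ωB97M-V/def2-TZVP, and eight of ten stay within 0.3 kcal/mol of that; against a gap's 0.1 kcal/mol, a barrier's own median move is 4.9 kcal/mol: twice as much or more; these numbers are on the change of level alone, not on how true either level is.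

For this pair the gap's move is 1.4 kcal/mol: beyond the 0.3 kcal/mol that covers eight cases of ten; the order of the two is too close to call at M06-2X/def2-TZVP and called at ωB97M-V/def2-TZVP, with the difluoromethyl member the lower.

How often such an estimate holds was counted on some computed cases of the class; for further cases it may hold less often.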